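Bonds to make and break, by atom label, in this step: `CO[C:1]1=[CH:6][CH2:7][CH:11]=[C:9](C)[CH2:8]1>>CO[c:1]1[cH:6][cH:7][cH:11][c:9](C)[cH:8]1.[H][H]`. The step drawn here, read from left to right, is a loss of dihydrogen from a cyclohexa-1,4-diene to an arene. H7-H8 forms, while H7-C7 and C8-H8 break. H7 leaves C7 and H8 leaves C8. Those carbons are the methylene carbons of the diene, and they stand across from each other in its six-membered ring. C7 has C6 and C11 as ring neighbours, each carrying one hydrogen. C8 has C1 and C9 as ring neighbours: C1 carries the methoxy group and C9 the methyl group. In the diene, C6-C1 and C9-C11 are drawn double, and C7-C6, C7-C11, C1-C8 and C8-C9 are drawn single. In the arene `COc1cccc(C)c1`, each of these is drawn as an arene ring bond. The second product is dihydrogen, `[H][H]`. A barrier is counted from the reactant at its lowest located minimum; one level serves throughout, B3LYP-D3(BJ)/def2-SVP, and the energies are electronic; the structures are the gas-phase ones throughout, and a solvent model is laid on them in single-point calculations. This step's barrier stands at 49.2 kcal/mol in the gas phase and at 48.6 kcal/mol in a conductor-like polarizable continuum model of acetonitrile: a change of -0.6 kcal/mol. Among the steps counted for the class, 117 in all, the barrier shifts by a median of -0.3 kcal/mol, in eight of ten steps by -0.5 kcal/mol to -0.1 kcal/mol; this step is one of the counted; it lies below that span. For a further step that belongs to this class, the class's rule gives that step's barrier in the conductor-like model of acetonitrile as the one in the gas phase less 0.3 kcal/mol; the margin on that is 0.2 kcal/mol, the farthest that the span runs from its median; that margin is on the change of medium alone; more than half of the median shift is margin here (0.2 kcal/mol of 0.3 kcal/mol): the direction carries to a further step, the size much less so. For the step at hand, 49.2 kcal/mol less 0.3 kcal/mol gives 48.9 kcal/mol, and the calculation in the conductor-like model of acetonitrile has 48.6 kcal/mol; the gap, 0.3 kcal/mol, lies outside the margin; with nothing taken off the gap would be 0.6 kcal/mol.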